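`C[SiH:9](C)[CH2:7][C:5](c1cc(F)cc(F)c1)=[O:2]>>C[SiH:9](C)[O:2][C:5](c1cc(F)cc(F)c1)=[CH2:7]`

`C[SiH:9](C)[CH2:7][C:5](c1c(F)c(F)c(F)c(F)c1F)=[O:2]>>C[SiH:9](C)[O:2][C:5](c1c(F)c(F)c(F)c(F)c1F)=[CH2:7]`

Read from left to right, both reactions drawn here are of one class: each is a 1,3-shift of a silyl group from carbon to oxygen.

The single change between the two structures is the aryl ring on the carbonyl carbon C5: a 3,5-difluorophenyl group in the 3,5-difluorophenyl member and a pentafluorophenyl group in the pentafluorophenyl member. The rest of the molecule is the same in both. Each starting material is an aryl ketone. C5 is double-bonded to O2 and single-bonded to the methylene carbon C7, and C7 carries the silicon atom Si9. Si9 bears two methyl groups and one hydrogen.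

In both reactions Si9-O2 forms and Si9-C7 breaks, so the silyl group moves across C5 from carbon to oxygen. In the same step C5-O2 drops to a single bond and C7-C5 rises to a double bond.

The ring is attached directly to C5, the atom between O2 and C7. It is therefore next to the two atoms that change partners at silicon, and no ring atom gains or loses a bond. The 3,5-difluorophenyl member has fluorine on its two meta carbons and hydrogen on its two ortho carbons and its para carbon. The pentafluorophenyl member has fluorine on both ortho carbons, both meta carbons and the para carbon.

Each product is a silyl enol ether: O2 now joins C5 to the dimethylsilyl group, C7 is a terminal methylene, and the ring stays on C5.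

Which barrier is the lower is said only for gaps over 1.0 kcal/mol; the energies at both levels rest on the geometries optimised at B3LYP-D3(BJ)/def2-SVP; the kind of energy and the medium stay the same throughout: electronic energy, in the gas phase; the zero of both barriers is the reactant at its lowest located minimum.

The 3,5-difluorophenyl member's barrier stands at 30.6 kcal/mol and the pentafluorophenyl member's at 33.0 kcal/mol at M06-2X/def2-TZVP: the two lie 2.4 kcal/mol apart, and the 3,5-difluorophenyl member has the lower barrier.

At ωB97M-V/def2-TZVP, the 3,5-difluorophenyl member has a barrier of 29.9 kcal/mol and the pentafluorophenyl member one of 33.1 kcal/mol: the 3,5-difluorophenyl member has the lower one, by 3.2 kcal/mol.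

From M06-2X/def2-TZVP to ωB97M-V/def2-TZVP the 3,5-difluorophenyl member's barrier moves by -0.7 kcal/mol and the pentafluorophenyl member's by +0.1 kcal/mol; taken as the pentafluorophenyl member's barrier less the 3,5-difluorophenyl member's, the gap is +2.4 kcal/mol at M06-2X/def2-TZVP and +3.2 kcal/mol at ωB97M-V/def2-TZVP, a move of 0.8 kcal/mol.

Across 196 counted pairs of 185 reactions in this class, a gap moves by 0.2 kcal/mol in the median where a barrier moves by 0.6 kcal/mol (sizes alone), and by 0.5 kcal/mol or less in eight pairs of ten; of the 126 pairs whose gap is called at M06-2X/def2-TZVP, the order is kept at ωB97M-V/def2-TZVP by 118, turned round by none and too close to call for 8; the count holds this pair too.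

For a further pair of this class, carry the gap over from M06-2X/def2-TZVP to ωB97M-V/def2-TZVP unchanged and allow 0.5 kcal/mol, which covers eight cases of ten; the barriers themselves move at least twice as far: 0.6 kcal/mol in the median against 0.2 kcal/mol; none of these numbers says how accurate either level is.

Worked on this pair: a move of 0.8 kcal/mol, beyond the 0.5 kcal/mol that eight of ten keep; the pair's order holds: the 3,5-difluorophenyl member has the lower barrier at M06-2X/def2-TZVP and at ωB97M-V/def2-TZVP.

How often such an estimate holds was counted on some computed cases of the class; for further cases it may hold less often.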